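Start with the groups, as drawn in `CC[N:6]=[N+:4]=[N-:1].C[C:3](C=O)=[CH2:2]>>CC[N:6]1[N:4]=[N:1][C@@:3](C)(C=O)[CH2:2]1`. On the alkene, C3 carries a methyl group and an aldehyde group, and the aldehyde carbon is bonded directly to C3. The other alkene carbon, C2, is a plain methylene end with hydrogens and no other group. On the nitrogen chain, N6 carries an ethyl group, N4 in the middle has the formal positive charge, and N1 at the far end has the formal negative charge and bears no group at all. The two molecules are ethyl azide and methacrolein, a four-carbon aldehyde with its double bond next to the carbonyl group. Two bonds form between them: N6-C2 joins the ethyl-bearing nitrogen to the methylene end, and N1-C3 joins the end nitrogen to the carbon with the methyl and aldehyde groups. N6-N4 drops to a single bond, and C2-C3 drops to a single bond. The new ring has five atoms, and C3 is now a stereocentre, bonded to N1 and C2 as well as to its two groups.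

35 reactions that we have computed ourselves make up a card (a summary in numbers, counted over reactions of one class) of this reaction's class: each is, as drawn, a 1,3-dipolar cycloaddition of an azide to an alkene; they all pair an azide with 1,1-dicyanoethene or a 1,1-disubstituted alkene; for each the path counted is the one that bonds the substituted carbon of the alkene to the terminal nitrogen of the azide. At ωB97M-V/def2-TZVP//B3LYP-D3(BJ)/def2-SVP in the gas phase, all energies are electronic; a barrier counts from the separated molecules. The card's barriers have a median of 17.1 kcal/mol; eight of ten lie between 15.1 kcal/mol and 22.0 kcal/mol. The card's test on itself: each member is left out in turn and given the median of the others; the mean absolute error is 2.6 kcal/mol, and 51% of the estimates lie within two kcal/mol. Without this reaction in the count the card's median, its estimate, is 17.0 kcal/mol. The calculation on this reaction itself puts the barrier at 17.1 kcal/mol. This barrier lies inside the span in which eight of ten of the card's barriers lie. The estimate came out 0.1 kcal/mol too low, a miss smaller than the card's mean error of 2.6 kcal/mol. At the saddle point, the card has N6-C2 between 1.92 Å and 2.16 Å in eight of ten reactions and estimates 2.04 Å; calculated: 2.01 Å; the card has N1-C3 between 2.17 Å and 2.38 Å in eight of ten reactions and estimates 2.25 Å; calculated: 2.33 Å. Of the two forming bonds, estimate and calculation have the same one as the longer: N1-C3.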